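`CC(=O)/[CH:8]=[CH:5]/[CH:9]=[CH2:2].COCC[CH:6]=[O:1]`

Both reactions use the same aldehyde, `COCC[CH:6]=[O:1]`, with its carbonyl carbon C6 and its oxygen O1. Both also use a chain of four carbons, C2, C9, C5 and C8, with double bonds at C2-C9 and C5-C8. In each reaction C2-C6 and C8-O1 are the two bonds that form, and a ring of six atoms closes. C2-C9 and C5-C8 each drop to a single bond, C9-C5 rises to a double bond, and C6-O1 drops to a single bond.

With the acetyl group the reaction is drawn `CC(=O)/[CH:8]=[CH:5]/[CH:9]=[CH2:2].COCC[CH:6]=[O:1]>>COCC[C@H:6]1[CH2:2][CH:9]=[CH:5][C@@H:8](C(C)=O)[O:1]1`. With the methylthio group it is drawn `CS/[CH:8]=[CH:5]/[CH:9]=[CH2:2].COCC[CH:6]=[O:1]>>COCC[C@@H:6]1[CH2:2][CH:9]=[CH:5][C@H:8](SC)[O:1]1`. The group on C8 is the one thing that differs. C8 gains a bond to O1, so the change sits directly on a reacting atom. Two questions are open. What does the exchange do to the barrier? And does the new bond at C8 come along differently from the new bond at C2?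

The barrier comes before the bonds. Unless the sentence names something else, read every energy as electronic energy at ωB97M-V/def2-TZVP on geometries from B3LYP-D3(BJ)/def2-SVP in the gas phase and every barrier as measured from the separated molecules. For this pair, going from the methylthio member to the acetyl member raises the barrier in electronic energy above the separated molecules at ωB97M-V/def2-TZVP//B3LYP-D3(BJ)/def2-SVP in the gas phase by 3.3 kcal/mol, from 22.4 kcal/mol to 25.7 kcal/mol.

What do the transition states look like? The acetyl member has an endo transition state, s-cis at its carbonyl group, and the methylthio member has an endo transition state too. The bond orders are of Wiberg's kind, in the IAO basis, at B3LYP-D3(BJ)/def2-SVP.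

The group stands on C8. The bond to ask about next is C8-O1. How much of its change has it made at the transition state? The share of its change in bond order that C8-O1 has made at the transition state of the acetyl member, 33%, is larger than that at the transition state of the methylthio member, 24%.

Which of the two new bonds has come further in each member? C2-C6 is further along than C8-O1 at the transition state of the acetyl member, and at the transition state of the methylthio member, C2-C6 is further along than C8-O1. For the pair side by side, the two members are about the same in the mean share of their change in bond order that the two forming bonds have made and the share of its change in bond order that C2-C6 has made, all at the transition state.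

How evenly do the two new bonds change? The synchronicity at the transition state of the acetyl member, 0.79, is larger than that at the transition state of the methylthio member, 0.61.

Where does the step end, once the ring has closed? The reaction energy in electronic energy between the separate, relaxed molecules of the two sides at ωB97M-V/def2-TZVP//B3LYP-D3(BJ)/def2-SVP in the gas phase for the methylthio member, -25.8 kcal/mol, is higher than that for the acetyl member, -27.1 kcal/mol.

And the barriers at the level of the geometries? The barrier in electronic energy above the separated molecules at B3LYP-D3(BJ)/def2-SVP in the gas phase for the methylthio member, 17.3 kcal/mol, is lower than that for the acetyl member, 20.7 kcal/mol.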